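Two bonds have to be made in `C=C[N:4]=[N+:8]=[N-:9].CC(C)O[CH:5]=[C:6](C)C>>C=C[N:4]1[N:8]=[N:9][C:6](C)(C)[C@H:5]1OC(C)C`: N4-C5 and N9-C6. Nothing drawn breaks, while N4-N8 and C5-C6 each drop to a single bond. N4 carries the vinyl group, C5 carries a hydrogen and the isopropoxy group, and C6 carries two methyl groups. In the product, N4, N8, N9, C6 and C5 make up a five-membered ring.

As drawn, from left to right, this step is a 1,3-dipolar cycloaddition of an azide to an alkene.

Where the structures come from, for my own memory: the saddle point and the minima on both sides were optimised at B3LYP-D3(BJ)/def2-SVP, and each other level is a single point on those structures. At the saddle point the reacting atoms form a ring of five atoms. Open questions: how high is the barrier at each level, what reaction energy does each level give, and how far does each barrier sit from the one at the geometry's own level?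

Note for later: here the level is B3LYP-D3(BJ)/def2-SVP in the gas phase, energies are told in electronic energy and a barrier is measured from the separated molecules, save where something else is named.

The starting number for this saddle point is an 11.3 kcal/mol barrier in electronic energy above the separated molecules at B3LYP-D3(BJ)/def2-SVP in the gas phase. Single points next, one functional after another. The first of them shows an 18.1 kcal/mol barrier in electronic energy above the separated molecules at B3LYP/6-31G(d)//B3LYP-D3(BJ)/def2-SVP in the gas phase. Next stands an 11.6 kcal/mol barrier in electronic energy above the separated molecules at PBE0-D3(BJ)/def2-SVP//B3LYP-D3(BJ)/def2-SVP in the gas phase. One functional then appears with two basis sets, and its first entry is a 16.0 kcal/mol barrier in electronic energy above the separated molecules at M06-2X/6-31G(d)//B3LYP-D3(BJ)/def2-SVP in the gas phase. Its partner entry is a 17.2 kcal/mol barrier in electronic energy above the separated molecules at M06-2X/6-311+G(d,p)//B3LYP-D3(BJ)/def2-SVP in the gas phase. The round closes with a 20.1 kcal/mol barrier in electronic energy above the separated molecules at ωB97X-D/def2-TZVP//B3LYP-D3(BJ)/def2-SVP in the gas phase.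

Now the two sides of the step, in the same order. The starting value here is a -30.9 kcal/mol reaction energy in electronic energy between the separate, relaxed molecules of the two sides at B3LYP-D3(BJ)/def2-SVP in the gas phase. Then comes a -22.9 kcal/mol reaction energy in electronic energy between the separate, relaxed molecules of the two sides at B3LYP/6-31G(d)//B3LYP-D3(BJ)/def2-SVP in the gas phase. The next entry is a -38.0 kcal/mol reaction energy in electronic energy between the separate, relaxed molecules of the two sides at PBE0-D3(BJ)/def2-SVP//B3LYP-D3(BJ)/def2-SVP in the gas phase. The pair of basis sets opens with a -38.3 kcal/mol reaction energy in electronic energy between the separate, relaxed molecules of the two sides at M06-2X/6-31G(d)//B3LYP-D3(BJ)/def2-SVP in the gas phase. Its partner entry is a -35.6 kcal/mol reaction energy in electronic energy between the separate, relaxed molecules of the two sides at M06-2X/6-311+G(d,p)//B3LYP-D3(BJ)/def2-SVP in the gas phase. This round closes with a -31.9 kcal/mol reaction energy in electronic energy between the separate, relaxed molecules of the two sides at ωB97X-D/def2-TZVP//B3LYP-D3(BJ)/def2-SVP in the gas phase.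

Each single point can now be set against the starting barrier, again in the same order. For the first entry, going from B3LYP-D3(BJ)/def2-SVP to B3LYP/6-31G(d)//B3LYP-D3(BJ)/def2-SVP, in electronic energy in the gas phase, raises the barrier, counted from the separated molecules, by 6.8 kcal/mol. For the second, going from B3LYP-D3(BJ)/def2-SVP to PBE0-D3(BJ)/def2-SVP//B3LYP-D3(BJ)/def2-SVP, in electronic energy in the gas phase, moves the barrier, counted from the separated molecules, by 0.3 kcal/mol: the two values count as about the same. On to the pair: going from B3LYP-D3(BJ)/def2-SVP to M06-2X/6-31G(d)//B3LYP-D3(BJ)/def2-SVP, in electronic energy in the gas phase, raises the barrier, counted from the separated molecules, by 4.7 kcal/mol. With its partner, going from B3LYP-D3(BJ)/def2-SVP to M06-2X/6-311+G(d,p)//B3LYP-D3(BJ)/def2-SVP, in electronic energy in the gas phase, raises the barrier, counted from the separated molecules, by 5.9 kcal/mol. To close the notes, going from B3LYP-D3(BJ)/def2-SVP to ωB97X-D/def2-TZVP//B3LYP-D3(BJ)/def2-SVP, in electronic energy in the gas phase, raises the barrier, counted from the separated molecules, by 8.8 kcal/mol.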